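What happens to the atoms on the way from these two molecules to the chlorinated ring?

Let us take it slowly, and start at the reactant end of the path, with the two molecules exactly as they are drawn: `C[N-:7][N+:2]#[C:8]c1ccccc1.Cl[C:1]#[CH:9]>>C[n:7]1[n:2][c:8](-c2ccccc2)[cH:9][c:1]1Cl`. As drawn, from left to right, this step is a 1,3-dipolar cycloaddition of a nitrile imine to an alkyne.

Read the left-hand partner atom by atom. Each label you meet here comes back along the path. In `C[N-:7][N+:2]#[C:8]c1ccccc1` a methyl group stands on N7, which carries the negative formal charge. N7 is bonded to N2, which carries the positive formal charge, and N2 is joined by a triple bond to C8. C8 bears the phenyl ring. The right-hand partner, `Cl[C:1]#[CH:9]`, has a triple bond between C1 and C9, with chlorine on C1 and hydrogen on C9.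

Now set the two drawings side by side. The left-hand partner offers a chain of three atoms, N7, N2 and C8, with N7 and C8 at its two ends. The right-hand partner offers C1 and C9. Join end to end and you reach `C[n:7]1[n:2][c:8](-c2ccccc2)[cH:9][c:1]1Cl`, in which N7, N2, C8, C9 and C1 make up a five-membered ring. Two bonds form, C8-C9 and N7-C1. Chlorine stays on C1, the methyl group on N7, the phenyl ring on C8 and the hydrogen on C9.

To follow these two bonds along the path, we need a common footing for the numbers. Unless something else is named, barriers are counted from the complex of the two partners and given in electronic energy, in the gas phase, at B3LYP-D3(BJ)/def2-SVP. Alongside that, bond orders are Wiberg bond orders in the IAO basis.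

Look at the atom pairs C8 with C9 and N7 with C1. In the calculation, once 1% of the stretch of the path in which the bonds change lies behind, the electronic energy at B3LYP-D3(BJ)/def2-SVP in the gas phase has come to 6.7 kcal/mol above the complex of the two partners; C8-C9 measures 2.62 Å (bond order 0.07), N7-C1 measures 2.67 Å (0.06).

Where does the transition state lie? The transition state is reached at 20% of the stretch of the path in which the bonds change.

How high is it? That climb is a barrier that comes to 9.0 kcal/mol in electronic energy above the complex of the two partners at B3LYP-D3(BJ)/def2-SVP in the gas phase, and beside it stands a barrier that comes to 10.9 kcal/mol in electronic energy above the complex of the two partners at ωB97M-V/def2-TZVP//B3LYP-D3(BJ)/def2-SVP in the gas phase.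

How far along the bond changes is the transition state? Judged by how far the bond changes have come at the transition state, 14% on average (under 40% early, over 60% late), the transition state is early; the per cent of the stretch says where it lies on the way, which is another measure. Along the path the bonds change in one stage.

Now return to the same atom pairs, C8 with C9 and N7 with C1. The calculation finds that once 51% of the stretch of the path in which the bonds change lies behind, the electronic energy at B3LYP-D3(BJ)/def2-SVP in the gas phase has come to 10.3 kcal/mol below the complex of the two partners; C8-C9 measures 2.01 Å (bond order 0.68), N7-C1 measures 2.05 Å (0.58).

At 51% of that stretch the path is not yet at its end: the energy there lies 102.5 kcal/mol above the minimum at the product end of the path. The calculation gives a reaction energy that comes to -112.8 kcal/mol in electronic energy between the minima at the two ends of the path at B3LYP-D3(BJ)/def2-SVP in the gas phase.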